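At the reactant end of the path every bond is still as drawn, and a single bridged bicyclic molecule stands alone. The whole reaction, with its reacting atoms labelled, is `COC(=O)[C:8]1=[C:7](C(F)F)[C@@H:5]2O[C@H:1]1[CH:6]=[CH:3]2>>COC(=O)[c:8]1[c:7](C(F)F)[cH:5]o[cH:1]1.[CH:3]#[CH:6]`.

As drawn, from left to right, this step is a retro-Diels-Alder loss of an alkyne from a 7-oxanorbornadiene to a furan.

What is the reactant built from? Two bridgehead carbons, C1 and C5, each carry one hydrogen. Three bridges link them: a lone oxygen atom, the pair C7 and C8 joined by a double bond, and the pair C3 and C6 joined by a double bond. C1 is bonded to C8 and C6, and C5 is bonded to C7 and C3. The six carbons C1, C8, C7, C5, C3 and C6 make up a six-membered ring, and the oxygen spans it from C1 to C5.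

What sits on these atoms? C8 bears the methyl ester group, attached through its carbonyl carbon. C7 bears the difluoromethyl group. C3 and C6 each bear one hydrogen and nothing else, so one of the two carbon bridges carries both substituents and the other carries none. C1 stands next to the ester-bearing carbon, and C5 stands next to the carbon with the difluoromethyl group.

Which bonds are cut? There are two, and both run from a bridgehead to the bare bridge. C5-C3 breaks. C1-C6 breaks. That sets C3 and C6 free as one small molecule, and no bond forms between atoms that were apart in the reactant.

Which of the remaining bonds change their order? C5-C7 rises to a double bond. C8-C1 rises to a double bond. C7-C8 drops to a single bond. C6-C3, a double bond in the reactant, is the triple bond of the departing acetylene, `C#C`.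

What is left behind? The oxygen stays bonded to C1 and C5, and with C7 and C8 these atoms close a five-membered ring. This ring is the furan `COC(=O)[c:8]1[cH:1]o[cH:5][c:7]1C(F)F`, with the ester group on C8, the difluoromethyl group on the neighbouring C7, and one hydrogen each on C1 and C5. Both substituents arrive in the product with their own bonds as drawn in the reactant.

Counted from the minimum at the reactant end of the path, the energies are electronic, at B3LYP-D3(BJ)/def2-SVP in the gas phase; how far a bond has come is measured by the share made of its change in Wiberg bond order from end to end of the path. 36.9 kcal/mol up to the saddle point, +9.4 kcal/mol from end to end of the path. At the saddle point C5-C3 measures 2.21 Å (bond order 0.36) and C1-C6 measures 2.09 Å (bond order 0.42). On the mean the two breaking bonds have come 60% of their way at the saddle point; the 90 steps of its class computed alike show a median of 60%, eight of ten between 59% and 62%: this step lies at that median. Up to a reaction energy of +11.2 kcal/mol, their median, these steps make up the less uphill half, with saddle points at a median of 60%; the other half at 61%: within a point of each other: in this class the two halves do not part; this step is of the less uphill half. Its class beside two others computed alike, in the order of their median reaction energies; each gives that median and the median of how far the bonds have come at the saddle points: 118 steps of the kind a 1,3-dipolar cycloaddition of a nitrile oxide to an alkyne: -76.2 kcal/mol, 18%; 342 steps of the kind a [2+2] cycloaddition of a ketene with a carbonyl compound to a beta-lactone: -30.7 kcal/mol, 34%; this step's own class, 90 steps: +11.2 kcal/mol, 60%. Eight of ten or more of the steps of this step's class keep within 2 points of its median; allow for as much on a next step of the class.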